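`CO[C:6]1=[CH:3][CH:8]=[CH:4][C@@H:5]1[SiH3:9]>>CO[C@@:6]1([SiH3:9])[CH:3]=[CH:8][CH:4]=[CH:5]1`

`C1COC([C:6]2=[CH:3][CH:8]=[CH:4][C@H:5]2[SiH3:9])O1>>C1COC([C@@:6]2([SiH3:9])[CH:5]=[CH:4][CH:8]=[CH:3]2)O1`

As drawn, from left to right, either reaction is a [1,5]-sigmatropic shift of a silyl group around a cyclopentadiene ring.

The single change between the two structures is the group on C6: the methoxy member has a methoxy group there, the 1,3-dioxolan-2-yl member a five-membered ring with two oxygens, bonded through the carbon that stands between those oxygens. Everything else in the two reactants is the same. Each is a cyclopentadiene, a ring of the five carbons C3, C4, C5, C6 and C8, with double bonds at C6-C3 and C8-C4. C5 is the one saturated ring carbon; it carries a hydrogen and the silyl group, whose silicon is Si9. In both reactions the Si9-C5 bond breaks and the Si9-C6 bond forms. The ring double bonds change places: C6-C3 drops to a single bond, C8-C4 drops to a single bond, C5-C4 rises to a double bond and C3-C8 rises to a double bond. The changed group sits directly on an atom that gains a bond, and on the ring neighbour of the atom that loses one. Each product is again a cyclopentadiene, now with C6 as the saturated ring carbon, holding both the silyl group and the group of its member.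

Electronic energy and the gas phase apply to every barrier here; the two barriers have the same kind of zero: the reactant at its lowest located minimum; gaps of 1.0 kcal/mol or less are left uncalled; the geometries come from B3LYP-D3(BJ)/def2-SVP for both levels.

At B3LYP-D3(BJ)/def2-SVP the calculation gives 20.9 kcal/mol for the methoxy member and 14.5 kcal/mol for the 1,3-dioxolan-2-yl member; the gap is 6.4 kcal/mol, and the lower barrier is the 1,3-dioxolan-2-yl member's.

The methoxy member comes to a barrier of 20.3 kcal/mol at B3LYP-D3(BJ)/def2-TZVP, the 1,3-dioxolan-2-yl member to one of 14.9 kcal/mol; the gap is 5.4 kcal/mol, and the lower barrier is the 1,3-dioxolan-2-yl member's.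

The change from B3LYP-D3(BJ)/def2-SVP to B3LYP-D3(BJ)/def2-TZVP moves the methoxy member's barrier by -0.6 kcal/mol and the 1,3-dioxolan-2-yl member's by +0.4 kcal/mol; the gap between the two, counted as the 1,3-dioxolan-2-yl member's barrier less the methoxy member's, changes from -6.4 kcal/mol to -5.4 kcal/mol, by 1.0 kcal/mol.

Across 132 counted pairs of 107 reactions in this class, a single barrier moves by a median of 0.4 kcal/mol, the gap of a pair by a median of 0.3 kcal/mol, signs left aside; eight of ten gaps stay within 0.6 kcal/mol; among the 98 pairs with a called gap at B3LYP-D3(BJ)/def2-SVP the order is the same at B3LYP-D3(BJ)/def2-TZVP for 93, the other way round for none and too close to call for 5; this pair is one of those counted.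

Where a further pair of the class comes in, carry the gap over from B3LYP-D3(BJ)/def2-SVP to B3LYP-D3(BJ)/def2-TZVP unchanged and allow 0.6 kcal/mol, which covers eight cases of ten; a barrier by itself moves by 0.4 kcal/mol in the median, more than a gap (0.3 kcal/mol) but less than twice as far; the 0.6 kcal/mol comes from the spread of the gaps' moves and says nothing of the error of either level.

This pair's own move of the gap, 1.0 kcal/mol, lies beyond the 0.6 kcal/mol that covers eight cases of ten; the order of the two holds, with the 1,3-dioxolan-2-yl member the lower at B3LYP-D3(BJ)/def2-SVP as at B3LYP-D3(BJ)/def2-TZVP.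

How often such an estimate holds was counted on some computed cases of the class; for further cases it may hold less often.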